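On seeing the reaction `c12c(ccc(Cl)c1)oc(Nc1ccccc1)c([CH:7]=[O:3])c2=O.C1CC[C@H]([N:2]1/[CH:5]=[CH:9]/C)C([OH:8])=O>>[OH:3][C@@H:7](c1c(Nc2ccccc2)oc2ccc(cc2c1=O)Cl)[C@@H:9](/[CH:5]=[N+:2]1\CCC[C@H]1C(=O)[O-:8])C`, the forecaster thought at once of the new carbon-carbon bond. As drawn, the step is an addition of a proline enamine to an aldehyde. The substrate bears a formyl group, with C7 and O3, on a ring that also carries an anilino group; the propanal proline enamine bears a carboxylic acid, with O8 and H8, on its five-membered ring. As drawn, C7-C9 forms, O3-H8 forms and H8-O8 breaks. C5-C9 drops to a single bond, N2-C5 rises to a double bond and O3-C7 falls to a single bond. The product carries a formal positive charge on N2 and a formal negative charge on O8.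

The forecaster reasoned that the nucleophilic C9 would attack C7 while the carboxylic acid would deliver its proton to the developing alkoxide at O3. The forecaster pictured one concerted step in which the acid would act as an internal general acid. The forecaster argued that uncompensated charge separation would be very costly in the gas phase, so the proton should move substantially at the transition state. H8 should then be roughly shared between O8 and O3 but stay somewhat closer to O8, and H8-O8 should be stretched well beyond a normal hydroxyl length. The forecaster judged C7 to be less electrophilic than the carbon of a simple aromatic aldehyde because the anilino nitrogen would donate through the ring double bond into the formyl group. The forecaster reasoned that attack would sacrifice this conjugation, which should push the transition state somewhat later and shape the C7-C9 distance. The forecaster expected enamine nucleophilicity and acid assistance to keep the barrier low, and it reasoned that the deactivated aldehyde and the charge separation would raise it.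

The structures and energies were produced by a neural network potential, OrbMol v2. Energies are gas-phase electronic energy, counted from the two partners' complex. The step has a barrier that comes to 17.6 kcal/mol. The blind forecast of 12.0 kcal/mol for the barrier proved 5.6 kcal/mol too low. The same step carries a 5.5 kcal/mol reaction energy from one end of the path to the other. The start is one located arrangement of the partners, in one conformer, which need not be the lowest.

Now the bonds. Bond orders are Wiberg values, by GFN2-xTB. The enamine part has a C5-C9 bond order of 1.34 at the saddle point and an N2-C5 bond order of 1.42. The formyl group has an O3-C7 bond order of 1.32. Between the two partners, the calculation returns a C7-C9 bond order of 0.46 and C7-C9 measuring 1.93 Å in the transition structure. The forecast of 2.02 Å for C7-C9 was 0.09 Å too long. The same bond shows C7-C9 at 1.57 Å at the path's end.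

The proton comes next. On the receiving oxygen, the optimised structures have O3-H8 at 1.47 Å at the saddle point and O3-H8 measuring 0.99 Å in the path's last minimum. That bond carries an O3-H8 bond order of 0.17 at the saddle point. The acid's own bond to the proton carries an H8-O8 bond order of 0.66. Its geometry shows H8-O8 of length 0.98 Å in the path's first minimum and H8-O8 measuring 1.04 Å in the transition state. The guess of 1.25 Å for H8-O8 proved 0.21 Å too long. The potential imitates ωB97M-V/def2-TZVPD. To agree with DFT on steps of this kind, the energy of the saddle point was lowered by three tenths of a kcal/mol. Electronic energies include no zero-point energy, and a hydrogen moves in this step. Not drawn is a hydrogen bond at all three points, from a hydrogen on nitrogen of the substrate to O3.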